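The same reactant, `C/[C:3](=[CH:1]\O)[C:8](C)(O)[CH:7]=O`, goes two ways, and the fork lies in what becomes of the formyl carbon C7. In this structure C3 carries a methyl group and is double-bonded to C1, which bears a hydroxyl group. C3 is also bonded to C8, and C8 carries a methyl group, a hydroxyl group and the formyl group through C7.

Channel 1 is drawn as `C/[C:3](=[CH:1]\O)[C:8](C)(O)[CH:7]=O>>C[C:3]1([CH:7]=O)[CH:1](O)[C:8]1(C)O`. C8-C7 breaks, C8-C1 and C3-C7 form, and C3-C1 drops to a single bond. In the product C1, C3 and C8 make up a ring of three carbon atoms, and the formyl group stands on C3.

Channel 2 is drawn as `C/[C:3](=[CH:1]\O)[C:8](C)(O)[CH:7]=O>>C/[C:3]([CH:1](O)[CH:7]=O)=[C:8](/C)O`. C8-C7 breaks here too, but C7-C1 forms, C3-C1 drops to a single bond and C8-C3 rises to a double bond. This product has no ring: the formyl group stands on C1, and the double bond lies between C3 and C8.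

The two channels thus share one broken bond and part over the new ones: channel 1 has two bonds that form, channel 2 has one. At the transition state of each channel the reacting atoms form a ring of four atoms. How far has each changing bond come at the two saddle points? How high does each saddle point stand? In what do the two transition states differ?

Throughout, by bond order is meant the Wiberg bond order in the IAO basis, at B3LYP-D3(BJ)/def2-SVP on the data set's geometries. Take channel 1, whose saddle point has lengths of 1.90 Å for C8-C1 and 1.65 Å for C3-C7 and 1.59 Å for C8-C7 at the transition state of channel 1. On how far each bond has come: C8-C1 stands at 51% of its change in bond order, C3-C7 stands at 72% of its change in bond order, and C8-C7 stands at 16% of its change in bond order. Setting each forming bond against the breaking one: at the transition state of channel 1, C8-C1 is further along than C8-C7, and at the transition state of channel 1, C3-C7 is further along than C8-C7.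

Channel 2 has one forming and one breaking bond at C7, and its saddle point has lengths of 1.95 Å for C7-C1 and 1.95 Å for C8-C7 at the transition state of channel 2. The progress of the two reads as follows in the optimised structure: C7-C1 stands at 50% of its change in bond order, and C8-C7 stands at 51% of its change in bond order.

Now the heights of the two saddle points. Here barriers are counted from the reactant as the data set optimised it on its own; unless something else is named they are given in electronic energy, in the gas phase, at B3LYP-D3/TZVP. The energies are the RGD1 data set's own, at B3LYP-D3/TZVP; the set assigned each saddle point to its reaction with a trained classifier and reports no path followed from any of them at a DFT level; bond orders and charges are ours, at B3LYP-D3(BJ)/def2-SVP on the data set's geometries. Set side by side in the calculation, from channel 1 to channel 2 the barrier in electronic energy at B3LYP-D3/TZVP in the gas phase (above the reactant as the data set optimised it on its own) goes down by 12.9 kcal/mol, from 71.7 kcal/mol to 58.8 kcal/mol. Channel 2 has the lower barrier of the two channels told here.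

Where do the two transition states stand as a whole? The transition state is central in both channels. Within channel 1, how do the three lengths compare? C8-C1 at the transition state of channel 1, 1.90 Å, is longer than C3-C7, 1.65 Å, and C3-C7 at the transition state of channel 1, 1.65 Å, is longer than C8-C7, 1.59 Å. And within channel 2? C7-C1 at the transition state of channel 2, 1.95 Å, and C8-C7, 1.95 Å, are about the same, and C8-C7 and C7-C1 are about equally far along at the transition state of channel 2. What remains is the energy of the two products: the reaction energy in electronic energy at B3LYP-D3/TZVP in the gas phase (between the molecules of the two sides, each as the data set optimised it on its own) on channel 1, 6.9 kcal/mol, is higher than that on channel 2, -1.9 kcal/mol.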